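What the forecaster could see was the drawn structures, the bonds that change, the level and the medium; what it could not see was any number of the calculation.

The step as drawn is `COC(=O)[N-:4][N+:1](C)=[CH2:7].C/[CH:2]=[CH:5]\[N+](=O)[O-]>>COC(=O)[N:4]1[N:1](C)[CH2:7][C@H:2](C)[C@@H:5]1[N+](=O)[O-]`. The step drawn here, read from left to right, is a 1,3-dipolar cycloaddition of an azomethine imine to an alkene. Partner A is `[CH2:7]=[N+:1](C)[N-:4]C(=O)OC`, which bears N1, N4 and C7, and partner B is `C/[CH:2]=[CH:5]\[N+](=O)[O-]`, which bears C2 and C5. In partner A, N1 carries a methyl group and stands between the methylene end C7 and N4, which bears the ester group. In partner B, C2 carries a methyl group and C5 carries the nitro group. C7-C2 forms as a new bond, and N4-C5 forms as a new bond. C7-N1 drops to a single bond, and C2-C5 drops to a single bond. The product holds a five-membered ring with two neighbouring nitrogens.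

Which end of each partner should do the work? The forecaster reasoned that partner A would attack partner B as the electron-rich party. It argued that C2 should be the most electrophilic site of the alkene, since attack there would place the developing negative charge on C5 beside the nitro group. It also reasoned, mistakenly, that C7 would be the more nucleophilic end of partner A, since the ester group should draw density away from N4; in an azomethine imine the more nucleophilic end is the terminal nitrogen, here N4. The forecaster concluded that C7-C2 should be clearly shorter than N4-C5 at the transition state.

How high should the barrier be, and where should the saddle point lie? The forecaster reasoned that a highly reactive partner A and a strongly activated partner B should keep the barrier down. It expected a strongly exothermic step, and it concluded that the transition state should be early, with both forming bonds still long. The forecaster guessed one figure for the barrier and one for each forming bond.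

Now the height of the climb. Energies are given in electronic energy at ωB97M-V/def2-TZVP//B3LYP-D3(BJ)/def2-SVP in the gas phase and a barrier is counted from the separated molecules, unless something else is named. The calculation gives a 4.4 kcal/mol barrier at ωB97M-V/def2-TZVP//B3LYP-D3(BJ)/def2-SVP in the gas phase, in electronic energy, above the separated molecules. The blind forecast of 12.0 kcal/mol for the barrier in electronic energy above the separated molecules at ωB97M-V/def2-TZVP//B3LYP-D3(BJ)/def2-SVP in the gas phase lies 7.6 kcal/mol over the calculated value. The whole step comes out with a -56.4 kcal/mol reaction energy at ωB97M-V/def2-TZVP//B3LYP-D3(BJ)/def2-SVP in the gas phase, in electronic energy, between the separate, relaxed molecules of the two sides.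

What does each partner pay to reach the saddle point? The electronic distortion energy of partner A at B3LYP-D3(BJ)/def2-SVP in the gas phase, 10.5 kcal/mol, and that of partner B, 9.6 kcal/mol, are about the same. Against that cost stands an electronic interaction energy of -23.2 kcal/mol between the two distorted partners at the transition state at B3LYP-D3(BJ)/def2-SVP in the gas phase.

How long are the forming bonds at that point? The optimised structure has C7-C2 measuring 2.14 Å at the transition state. The forecast of 2.15 Å for C7-C2 is 0.01 Å longer than the calculated value and counts as a hit. The second new bond comes in with N4-C5 measuring 2.31 Å. The forecast of 2.55 Å for N4-C5 is 0.24 Å longer than the calculated value. For comparison, the finished ring has C7-C2 measuring 1.56 Å at the product end of the path and N4-C5 measuring 1.42 Å.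

Which way do the orbitals and the charge point? Partner A offers the HOMO of partner A at -6.0 eV at B3LYP-D3(BJ)/def2-SVP and the LUMO of partner A at -1.6 eV at B3LYP-D3(BJ)/def2-SVP. Partner B offers the HOMO of partner B at -8.0 eV at B3LYP-D3(BJ)/def2-SVP and the LUMO of partner B at -2.5 eV at B3LYP-D3(BJ)/def2-SVP. Of the two pairings, the gap from the HOMO of partner A to the LUMO of partner B at B3LYP-D3(BJ)/def2-SVP, 3.6 eV, is smaller than the gap from the HOMO of partner B to the LUMO of partner A at B3LYP-D3(BJ)/def2-SVP, 6.3 eV. By bond order is meant the Wiberg bond order in the IAO basis, by charge the IAO charge, at B3LYP-D3(BJ)/def2-SVP. Partner A has given up 0.13 e of charge at the transition state, and partner B has taken up 0.13 e of charge at the transition state. Atom by atom, partner A shows N4 with a charge of -0.38 e at the reactant end of the path and N4 with a charge of -0.29 e at the transition state. At its other terminus the calculation has C7 with a charge of -0.22 e at the reactant end of the path and C7 with a charge of -0.17 e at the transition state.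

The last question is how far the bonds have come at the saddle point. The new bonds stand at C7-C2 with a bond order of 0.40 and N4-C5 with a bond order of 0.25. Of the bonds drawn double in the partners, the same structure shows C7-N1 with a bond order of 1.35 and C2-C5 with a bond order of 1.46. C7-C2 stands at 40% of its change in bond order, and N4-C5 stands at 22% of its change in bond order. The two forming bonds have made 31% of their change in bond order on average. Along the path C7-C2 changes before N4-C5, and the path runs in one stage. The blind forecast that the transition state would be early holds: the saddle point is early.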